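The drawing `CCOC(=O)[C:6]([CH-:3][N+:10](C)=[CH2:5])=[C:2](C)[CH3:4]>>CCOC(=O)/[C:6](=[CH:3]/[N:10](C)[CH3:5])[C:2](C)=[CH2:4]` sets out the groups around the reacting atoms. C6 carries the ethyl ester group and is doubly bonded to C2. C2 bears two methyl groups, and C4 is the carbon of one of them, with H4 among its hydrogens. C3 stands between C6 and N10 and carries the formal negative charge. N10 carries the formal positive charge, a methyl group and a double bond to the methylene end, C5. As drawn, from left to right, this step is a [1,6] shift of hydrogen from a methyl group, cis to the dipole on the far carbon of the vinyl group, to the methylene end of a vinyl azomethine ylide, giving an N-methyl-1-aminodiene. H4 moves from C4 to C5: H4-C4 breaks and H4-C5 forms. The drawn product also differs in its bonds between heavy atoms: C4-C2 rises to a double bond, C2-C6 drops to a single bond, C6-C3 rises to a double bond, and N10-C5 drops to a single bond.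

Several questions stand open. How far has H4 travelled at the transition state, and has either of its two bonds come further than the other? Does H4 carry charge on its way? How high is the barrier, and where does the step end?

Bond orders are Wiberg bond orders in the IAO basis and charges are IAO charges, at B3LYP-D3(BJ)/def2-SVP. The two ends of the path supply the reference distances, H4-C4 measuring 1.12 Å at the reactant end of the path and H4-C5 measuring 1.10 Å at the product end of the path. The saddle point, with a single imaginary frequency of 720i cm-1, has lengths of 1.57 Å for H4-C5 and 1.25 Å for H4-C4 at the transition state. The same structure has an H4-C5 bond order of 0.31 and an H4-C4 bond order of 0.62. H4-C5 has covered 28% of the way to its product bond order, and H4-C4 has covered 29% of the way to its product bond order. H4-C4 and H4-C5 are about equally far along at the transition state, with a synchronicity of 0.98 at the transition state. The saddle point is early, and the path has a single stage. On the migrating atom, the calculation places 0.14 e on H4 at the reactant end of the path and 0.14 e on H4 at the transition state.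

Now the energies. The setting, unless another is named: electronic energy with zero-point energy, M06-2X/def2-TZVP//B3LYP-D3(BJ)/def2-SVP, the gas phase, with a barrier measured from the minimum at the reactant end of the path. The calculation gives a barrier of 3.0 kcal/mol at M06-2X/def2-TZVP//B3LYP-D3(BJ)/def2-SVP in the gas phase, in electronic energy with zero-point energy, above the minimum at the reactant end of the path. Beyond the saddle point, the computed step closes with a -29.1 kcal/mol reaction energy at M06-2X/def2-TZVP//B3LYP-D3(BJ)/def2-SVP in the gas phase, in electronic energy with zero-point energy, between the minima at the two ends of the path.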